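Look at the drawing first: `COC(OC)/[C:1]([CH:6]=[CH2:7])=[CH:2]/[CH:8]=[C:5]=O>>COC(OC)[C:1]1=[CH:6][CH2:7][C:5](=O)[CH:8]=[CH:2]1`. On the left, C1 carries the dimethoxymethyl group and a vinyl group, C6 and C7, that ends in a methylene carbon with no substituent. C2 and C8 each carry one hydrogen and link C1 to the ketene carbon C5, which holds the oxygen.

As drawn, from left to right, this step is a six-electron ring closure of a dienylketene to a cyclohexa-2,4-dienone.

The product has a six-membered ring. C5-C7 is the new bond, and no bond breaks. C2-C8 rises to a double bond, and C1-C6 does too. C5-C8, C1-C2 and C6-C7 each drop to a single bond.

The forecaster reasoned that a ketene carbon should be an excellent partner for this closure. It thought the dimethoxymethyl group neither strongly donating nor strongly withdrawing, so it expected little change in the barrier. The forecaster argued that the unsubstituted methylene end would pay no penalty at the forming bond. It expected a facile closure. The forecaster reasoned that trading a high-energy ketene for a normal conjugated ketone should favour the product. It also expected a new carbon-carbon sigma bond, gained at the cost of one pi bond, to favour the product. It expected the lost open-chain conjugation to offset part of that gain. The forecaster concluded that the reaction would be clearly downhill.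

Now for the climb itself: unless something else is named, an energy here is an electronic energy at ωB97M-V/def2-TZVP on geometries from B3LYP-D3(BJ)/def2-SVP in the gas phase, and a barrier is counted from the reactant at its lowest located minimum. The calculation finds a barrier in electronic energy above the reactant at its lowest located minimum at ωB97M-V/def2-TZVP//B3LYP-D3(BJ)/def2-SVP in the gas phase that comes to 13.4 kcal/mol. The blind forecast of 14.0 kcal/mol for the barrier in electronic energy above the reactant at its lowest located minimum at ωB97M-V/def2-TZVP//B3LYP-D3(BJ)/def2-SVP in the gas phase came out 0.6 kcal/mol too high, which counts as a hit.

Zero-point energy is the vibrational energy that a molecule keeps even at absolute zero. Including it gives a barrier in electronic energy with zero-point energy above the reactant at its lowest located minimum at ωB97M-V/def2-TZVP//B3LYP-D3(BJ)/def2-SVP in the gas phase that comes to 13.1 kcal/mol. Enthalpy comes next, with a barrier in enthalpy above the reactant at its lowest located minimum at ωB97M-V/def2-TZVP//B3LYP-D3(BJ)/def2-SVP in the gas phase that comes to 12.4 kcal/mol. The step then shows a barrier in free energy (harmonic, 1 atm) above the reactant at its lowest located minimum at ωB97M-V/def2-TZVP//B3LYP-D3(BJ)/def2-SVP in the gas phase that comes to 14.1 kcal/mol. Handling the low modes separately gives a barrier in free energy (low modes after Grimme, 1 atm) above the reactant at its lowest located minimum at ωB97M-V/def2-TZVP//B3LYP-D3(BJ)/def2-SVP in the gas phase that comes to 14.0 kcal/mol. With the standard state changed, the step has a barrier in free energy (harmonic, 1 M) above the reactant at its lowest located minimum at ωB97M-V/def2-TZVP//B3LYP-D3(BJ)/def2-SVP in the gas phase that comes to 14.1 kcal/mol. The low-mode treatment on that standard state gives a barrier in free energy (low modes after Grimme, 1 M) above the reactant at its lowest located minimum at ωB97M-V/def2-TZVP//B3LYP-D3(BJ)/def2-SVP in the gas phase that comes to 14.0 kcal/mol.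

The method is the next thing to vary. The barrier in electronic energy above the reactant at its lowest located minimum in the gas phase, always with the saddle point and the minima on both sides as optimised at B3LYP-D3(BJ)/def2-SVP, comes to 10.9 kcal/mol at B3LYP-D3(BJ)/def2-SVP, 11.8 kcal/mol at B3LYP-D3(BJ)/def2-TZVP, 10.0 kcal/mol at PBE0-D3(BJ)/def2-SVP and 13.4 kcal/mol at ωB97M-V/def2-TZVP. Set against B3LYP-D3(BJ)/def2-SVP, B3LYP-D3(BJ)/def2-TZVP//B3LYP-D3(BJ)/def2-SVP moves the barrier, counted from the reactant at its lowest located minimum, by 0.8 kcal/mol, which counts as about the same, both in electronic energy in the gas phase. In the same comparison, set against B3LYP-D3(BJ)/def2-SVP, PBE0-D3(BJ)/def2-SVP//B3LYP-D3(BJ)/def2-SVP moves the barrier, counted from the reactant at its lowest located minimum, by 0.9 kcal/mol, which counts as about the same, both in electronic energy in the gas phase.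

Four solvent models remain. Going from the gas phase to a conductor-like polarizable continuum model of acetonitrile at B3LYP-D3(BJ)/def2-SVP, in electronic energy, moves the barrier, counted from the reactant at its lowest located minimum, by 0.0 kcal/mol, which counts as about the same, and going from the gas phase to the SMD (solvation model based on density) continuum model of acetonitrile at B3LYP-D3(BJ)/def2-SVP, in electronic energy, moves the barrier, counted from the reactant at its lowest located minimum, by 0.4 kcal/mol, which counts as about the same. Going from the gas phase to a conductor-like polarizable continuum model of toluene at B3LYP-D3(BJ)/def2-SVP, in electronic energy, moves the barrier, counted from the reactant at its lowest located minimum, by 0.0 kcal/mol, which counts as about the same, and going from the gas phase to the SMD (solvation model based on density) continuum model of toluene at B3LYP-D3(BJ)/def2-SVP, in electronic energy, moves the barrier, counted from the reactant at its lowest located minimum, by 0.7 kcal/mol, which counts as about the same.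

Where does the step lead? The path ends with a reaction energy in electronic energy between the minima at the two ends of the path at ωB97M-V/def2-TZVP//B3LYP-D3(BJ)/def2-SVP in the gas phase that comes to -28.7 kcal/mol. The geometry's own method gives a reaction energy in electronic energy between the minima at the two ends of the path at B3LYP-D3(BJ)/def2-SVP in the gas phase that comes to -28.4 kcal/mol. The step also has a reaction energy in electronic energy between the separate, relaxed molecules of the two sides at ωB97M-V/def2-TZVP//B3LYP-D3(BJ)/def2-SVP in the gas phase that comes to -25.5 kcal/mol. The blind forecast of -16.0 kcal/mol for the reaction energy in electronic energy between the separate, relaxed molecules of the two sides at ωB97M-V/def2-TZVP//B3LYP-D3(BJ)/def2-SVP in the gas phase came out 9.5 kcal/mol too high.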